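`O=c1o[cH:7][cH:5][c:6](C(F)(F)F)[cH:1]1.CO[C:3]#[C:9]C>>CO[C:3]1=[C:9](C)[C@@H:7]2OC(=O)[C@H:1]1[C:6](C(F)(F)F)=[CH:5]2`

`C[c:6]1[cH:5][cH:7]oc(=O)[cH:1]1.CO[C:3]#[C:9]C>>CO[C:3]1=[C:9](C)[C@@H:7]2OC(=O)[C@H:1]1[C:6](C)=[CH:5]2`

One class holds both reactions shown: taken from left to right as drawn, either one is a Diels-Alder reaction of a 2-pyrone with an alkyne.

Single change first: the trifluoromethyl member carries a trifluoromethyl group on C6, and the methyl member carries a methyl group there. Left-hand side, for both: a six-membered ring with one ring oxygen and a carbonyl carbon, plus an alkyne. Going round the ring from the carbonyl carbon, the atoms are C1, C6, C5, C7 and then the ring oxygen. The alkyne has a methoxy group on C3 and a methyl group on C9.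

Right-hand side, for both: one bicyclic molecule with C1 and C7 as its bridgeheads. Three bridges join them: C3 and C9; C6 and C5; the carbonyl carbon and the ring oxygen.

The right-hand side has two new bonds, C1-C3 and C7-C9, and no drawn bond breaks. C1-C6 drops to a single bond, and so does C5-C7. C6-C5 rises to a double bond. C3-C9 drops from a triple to a double bond.

The changed group stands on C6 on both sides. On the left, C6 is a ring carbon, and two of the bonds that change type, C1-C6 and C6-C5, meet there. Neither new bond touches C6, but C6 is next to C1, one end of C1-C3. On the right, C6 is a bridge carbon double-bonded to C5 and bonded to the bridgehead C1. C7, one end of C7-C9, lies two bonds from C6, through C5.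

The four numbers rest on the structures optimised at B3LYP-D3(BJ)/def2-SVP; lower means more negative or less positive, and a lower member is named only where the two differ by more than 1.0 kcal/mol; right-hand side less left-hand side, taken between the separate, relaxed molecules of the two sides: that is either member's reaction energy; the reaction energies compared are electronic ones, for the gas phase.

At B3LYP-D3(BJ)/def2-SVP the reaction energy of the trifluoromethyl member is -46.2 kcal/mol and that of the methyl member -42.6 kcal/mol; the trifluoromethyl member's reaction energy is the lower of the two, by 3.6 kcal/mol.

At ωB97M-V/def2-TZVP the trifluoromethyl member shows a reaction energy of -48.3 kcal/mol, the methyl member one of -45.0 kcal/mol; the two differ by 3.3 kcal/mol, with the trifluoromethyl member the lower.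

The difference, the methyl member's reaction energy less the trifluoromethyl member's, is what a formal exchange would cost or give: the methyl member's reaction forwards together with the trifluoromethyl member's backwards.

Putting ωB97M-V/def2-TZVP in place of B3LYP-D3(BJ)/def2-SVP shifts the trifluoromethyl member's reaction energy by -2.1 kcal/mol and the methyl member's by -2.4 kcal/mol; the difference was +3.6 kcal/mol and becomes +3.3 kcal/mol: a change of 0.3 kcal/mol.

The count for this class covers 533 pairs built from 315 reactions: the median sizes are 1.9 kcal/mol for the shift of a reaction energy and 0.4 kcal/mol for the change of a difference; in eight pairs out of ten the change stays at 0.9 kcal/mol or less; a lower member can be named at B3LYP-D3(BJ)/def2-SVP in 414 pairs: at ωB97M-V/def2-TZVP the same member is lower in 391, the other in none, and the call is too close in 23; this pair is part of that count.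

For a pair of the class that was not counted, take the difference as it stands at B3LYP-D3(BJ)/def2-SVP and use that value at ωB97M-V/def2-TZVP: eight pairs out of ten stay within 0.9 kcal/mol; the lower member stays the lower in 391 of 414 pairs that can be ranked; for a single reaction energy the median shift is 1.9 kcal/mol, two times the difference's 0.4 kcal/mol or more; what is measured is the change of level, not the error of either level.

This pair: a change of 0.3 kcal/mol in the difference, within the 0.9 kcal/mol that covers eight pairs in ten; and the trifluoromethyl member keeps the lower reaction energy from B3LYP-D3(BJ)/def2-SVP to ωB97M-V/def2-TZVP.

How often such an estimate holds was counted on some computed cases of the class; for further cases it may hold less often.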